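`C=C[C:2](C(=O)OC)=[N+:5]=[N-:4].N#C[C:9](C#N)=[CH2:1]>>C=C[C@@:2]1(C(=O)OC)[N:5]=[N:4][C:9](C#N)(C#N)[CH2:1]1`

`CC[C:2](C(=O)OC)=[N+:5]=[N-:4].N#C[C:9](C#N)=[CH2:1]>>CC[C@@:2]1(C(=O)OC)[N:5]=[N:4][C:9](C#N)(C#N)[CH2:1]1`

One class holds both reactions shown: taken from left to right as drawn, either one is a 1,3-dipolar cycloaddition of a diazo compound to an alkene.

Both reactions use the same alkene, and in both an ester group stands on the diazo carbon C2. The left-hand side of the vinyl member, like that of the ethyl member, holds two molecules. One is a diazo compound in which C2 is double-bonded to N5 and N5 to the terminal N4, with a positive formal charge on N5 and a negative one on N4. The other is the alkene, in which the methylene carbon C1 is double-bonded to C9, the carbon that bears two cyano groups. The right-hand side of each member holds one molecule, with a ring of five atoms running C2, N5, N4, C9, C1. This ring has two bonds that the left-hand side lacks: C2-C1 forms, and N4-C9 forms. C2-N5 drops to a single bond, and so does C1-C9. The formal charges on N5 and N4 are gone. The one group that is changed is the group on C2: vinyl in the vinyl member, ethyl in the ethyl member. On the left-hand side this group sits directly on C2, an atom whose bonds change. On the right-hand side it sits on that same atom, now a ring carbon bonded to C1 and N5.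

Right-hand side less left-hand side, taken between the separate, relaxed molecules of the two sides: that is either member's reaction energy; at neither level is a structure relaxed again: reactants and products stand as optimised at B3LYP-D3(BJ)/def2-SVP; neither the kind of energy nor the medium changes: each number is an electronic reaction energy in the gas phase; two reaction energies within 1.0 kcal/mol of each other are too close to call; otherwise the more negative one is named as the lower.

The vinyl member's reaction energy at B3LYP-D3(BJ)/def2-SVP amounts to -10.7 kcal/mol, the ethyl member's to -17.9 kcal/mol; the difference comes to 7.2 kcal/mol, and the lower value belongs to the ethyl member.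

Taken at B3LYP-D3(BJ)/def2-TZVP, the reaction energy is -5.8 kcal/mol in the vinyl member's case and -12.4 kcal/mol in the ethyl member's; the two differ by 6.6 kcal/mol, with the ethyl member the lower.

The ethyl member's reaction energy less the vinyl member's equals the energy of an exchange on paper, in which the ethyl member's reaction runs forwards and the vinyl member's backwards.

From B3LYP-D3(BJ)/def2-SVP to B3LYP-D3(BJ)/def2-TZVP, +4.9 kcal/mol is the shift of the vinyl member's reaction energy and +5.5 kcal/mol that of the ethyl member's; the difference between the two changes by 0.6 kcal/mol, from -7.2 kcal/mol to -6.6 kcal/mol.

Within the class (134 counted pairs from 154 reactions), this change of level shifts a reaction energy by 4.3 kcal/mol and the difference within a pair by 0.6 kcal/mol, median sizes; in eight pairs out of ten the difference changes by at most 1.1 kcal/mol; 94 pairs can be ranked at B3LYP-D3(BJ)/def2-SVP, and at B3LYP-D3(BJ)/def2-TZVP the ranking is unchanged in 82, reversed in none and lost, as too close, in 12; this pair is one of the pairs counted for the class.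

If a pair is a new one of this class, no correction is applied: the difference at B3LYP-D3(BJ)/def2-SVP is taken over at B3LYP-D3(BJ)/def2-TZVP, and eight times out of ten that misses by 1.1 kcal/mol or less; in 82 of the 94 ranked pairs the lower member stays the same; one reaction energy alone shifts by 4.3 kcal/mol in the median, at least double the 0.6 kcal/mol of a difference; agreement between the two settings is counted; the accuracy of either level is a separate matter.

In this pair the difference changes by 0.6 kcal/mol, within the rule's 1.1 kcal/mol; at B3LYP-D3(BJ)/def2-SVP as at B3LYP-D3(BJ)/def2-TZVP, the lower reaction energy belongs to the ethyl member.

How often such an estimate holds was counted on some computed cases of the class; for further cases it may hold less often.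

B3LYP-D3(BJ)/def2-TZVP puts the reaction energies too high: on the same geometries ωB97M-V/def2-TZVP gives -18.7 kcal/mol for the vinyl member and -25.0 kcal/mol for the ethyl member.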